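Start with the drawing: `c1c(C(C(N(C)[C@H]2[CH2:2][N:3]([CH2:1][C@@H]2c2ccccc2)[C:7](=[O:4])[N:6]2[CH2:5]CN(S(=O)(=O)C)CC2)=O)(C)C)cc(C(F)(F)F)cc1C(F)(F)F`
You asked which part of it moves, and we can walk there along the chain. The energies and coordinates were produced by a neural network potential named OrbMol v2. Begin at the phenyl ring carrying two trifluoromethyl groups. It hangs on a carbon with two methyl groups, and that carbon holds the carbonyl of an amide. The amide nitrogen carries a methyl group of its own and joins a pyrrolidine ring. Go round that ring. The carbon bearing the amide nitrogen is bonded to C2, and its neighbour bears a phenyl group and is bonded to C1. Both C1 and C2 end at the ring nitrogen, N3. From N3 we step to C7, the carbon that holds O4 and N6. N6 belongs to a piperazine ring, with C5 as one of its carbons, and the far nitrogen of that ring carries a methylsulfonyl group.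

Here is your answer. The motion is a rotation about the carbon-nitrogen bond in a urea. The bond in question is C7-N3, with C1 and C2 flanking N3, and O4 and N6 flanking C7.

The drawing leaves some questions open. Which ring carbon faces O4, and does that change? What does C7-N3 itself do on the way round? Does N3 stay flat, or does it fold? Does the other urea bond, C7-N6, take part? And what is the barrier?

Take the sides first. In the starting form C2 stands on the side of O4, and in the final form C1 does. At the top of the barrier the dihedral angle O4-C7-N3-C2 comes to 63°; it is about 0° in the starting form and about 135° in the final form. At the top of the barrier the torsion angle O4-C7-N3-C1 comes to -56°; it is about -145° in the starting form and about 0° in the final form. At the top of the barrier C2 and C1 straddle the carbonyl plane and lean toward O4.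

Now the bond itself. C7-N3 moves from 1.37 Å through 1.43 Å at the top of the barrier to 1.39 Å. C7-O4 keeps the value 1.22 Å from start to end. OrbMol v2 stands in for ωB97M-V/def2-TZVPD.

Now the fold. The angle sum at N3 is 352° in the starting form, about 330° at the top of the barrier and 345° in the final form.

Then the neighbouring urea bond. At the top of the barrier C7-N6 stands at 1.36 Å; it is 1.40 Å in the starting form and 1.39 Å in the final form. At the top of the barrier the departure from flat about C7-N6 comes to about 0°; it is about 5° in the starting form and about 5° in the final form.

That leaves the energies. Barriers count from the starting minimum, as gas-phase electronic energy. The path makes a climb of 7.3 kcal/mol to the saddle point. The path began from a single initial conformer. The end lies 1.7 kcal/mol above the start. The final form then faces a barrier of 5.6 kcal/mol for the way back. Only one of the two ways over the top was calculated.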